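On seeing the structures, the forecaster thought of a carbon pushing itself into a bond between carbon and hydrogen. What do the drawings themselves say? Partner A is `[CH-:4]=[N+:2]=NN`, which bears N2 and C4, and partner B is `[H]/N=[CH:1]/C`, which bears C1 and H1. In the product `[H]/N=[C:1](/C)[CH2:4]/[N:2]=N/N` the atom C4 sits between N2 and C1 and carries H1. C4-C1 forms, C4-H1 forms, and C1-H1 breaks. The carbon-nitrogen double bond of partner B is drawn on both sides of the arrow, and all nitrogen atoms of partner A are kept. The reacting atoms C1, C4 and H1 form a ring of three atoms at the transition state.

How high would the climb be? The forecaster reasoned that the negative charge drawn on C4 would be shared with the neighbouring nitrogens and fed by the amino group, so that C4 would be a weaker nucleophile than a free carbene. It thought the hydrogen on C1 only weakly acidic, and it thought C1 only moderately electrophilic. The forecaster argued that no dinitrogen would leave and that no strong pull toward the product should help. A high barrier was therefore expected.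

What would the saddle point look like? The forecaster pictured a carbon-carbon contact that would still be long, with the hydrogen expected roughly midway between the two carbons. It reasoned that making and breaking would be in balance, so the transition state should be central.

What has to be known before anything else is the geometry at the saddle point. For the migrating hydrogen, the optimised structure has C4-H1 at 1.29 Å at the transition state, against C4-H1 at 1.11 Å at the product end of the path. On that distance, the blind forecast of 1.40 Å for C4-H1 at the transition state is 0.11 Å longer than the calculated value and counts as a hit. The bond that H1 leaves stands beside it: C1-H1 at 1.34 Å. And the contact between the two carbons? The calculation finds C4-C1 at 2.37 Å. The forecast of 2.20 Å for C4-C1 is 0.17 Å shorter than the calculated value.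

Lengths alone leave open how far each bond has come, and that calls for bond orders; the charges are IAO charges and the bond orders are of Wiberg's kind, in the IAO basis, at B3LYP-D3(BJ)/def2-SVP. C4-H1 stands at 53% of its change in bond order at the transition state, and C1-H1 stands at 53% of its change in bond order. For the carbon-carbon bond, C4-C1 stands at 25% of its change in bond order. On average the three forming and breaking bonds stand at 44% of their change in bond order. As to where the saddle point lies on the path, the blind forecast that the transition state would be central holds: the transition state is central.

Which motion carries the system over the top? The saddle point has a single imaginary frequency of 846i cm-1, and of the stretching of the three forming and breaking bonds in the imaginary mode, C1-H1 makes up 62%.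

What remains is the height. A convention is needed for that: unless something else is named, an energy here is an electronic energy at ωB97M-V/def2-TZVP on geometries from B3LYP-D3(BJ)/def2-SVP in the gas phase, and a barrier is counted from the separated molecules. What does it cost to bend the two molecules, and what comes back? The 19.3 kcal/mol of electronic energy to distort partner A, the 13.3 kcal/mol of electronic energy to distort partner B and the electronic interaction energy of -18.5 kcal/mol between them add up to the barrier of 14.1 kcal/mol in electronic energy above the separated molecules at B3LYP-D3(BJ)/def2-SVP in the gas phase. Beside it the climb comes out as a barrier of 21.5 kcal/mol in electronic energy above the separated molecules at ωB97M-V/def2-TZVP//B3LYP-D3(BJ)/def2-SVP in the gas phase. Set against this number, the blind forecast of 38.0 kcal/mol for the barrier in electronic energy above the separated molecules at ωB97M-V/def2-TZVP//B3LYP-D3(BJ)/def2-SVP in the gas phase lies 16.5 kcal/mol over the calculated value.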